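The step is drawn as `CO[Si:9]C.C1CC1[SiH3:3]>>CO[Si@H:9](C)[SiH2:3]C1CC1`. Two groups sit on Si9: a methoxy group, bonded through its oxygen, and a methyl group. Si3 bears a cyclopropyl ring and three hydrogens, and H3 is the one that moves across to Si9. As drawn, from left to right, this step is an insertion of a silylene into the Si-H bond of a hydrosilane. The silylene in this step bears a group bonded through oxygen on its silicon. Partner A is `CO[Si:9]C`, which bears Si9, and partner B is `[SiH3:3]C1CC1`, which bears Si3 and H3.

Reading the labels across the arrow, Si9-Si3 forms, Si9-H3 forms and Si3-H3 breaks. On the product side, Si9 holds four substituents: the methoxy group, the methyl group, the former H3 and Si3. Si3 keeps its cyclopropyl ring and two hydrogens. None of the ring bonds appears among those that change. Several matters stay open in the drawing. Does the change pass through a single saddle point or through an intermediate? How long are the three bonds at the saddle point, and where does it lie between reactant and product? Which partner gives electrons to the other? How high is the climb, and where does the step end?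

On the course of the path, the path runs in one stage. The optimised saddle point has 2.44 Å for Si9-Si3 and 1.78 Å for Si9-H3 and 1.69 Å for Si3-H3 at the transition state. For scale, the breaking bond starts out at an Si3-H3 distance of 1.50 Å at the reactant end of the path. The two new bonds finish at an Si9-Si3 distance of 2.36 Å at the product end of the path and an Si9-H3 distance of 1.50 Å.

By bond order is meant the Wiberg bond order in the IAO basis, by charge the IAO charge, at B3LYP-D3(BJ)/def2-SVP. How far has each bond come? Here Si9-Si3 stands at 65% of its change in bond order at the transition state, Si9-H3 stands at 53% of its change in bond order, and Si3-H3 stands at 54% of its change in bond order. Across the three, on average the three forming and breaking bonds stand at 57% of their change in bond order, and the transition state is central.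

The question of electron flow can be put to the frontier orbitals of the separate partners, where the gap from the HOMO of partner A to the LUMO of partner B at B3LYP-D3(BJ)/def2-SVP, 7.0 eV, is larger than the gap from the HOMO of partner B to the LUMO of partner A at B3LYP-D3(BJ)/def2-SVP, 6.4 eV. The saddle point itself carries a net charge of -0.02 e on partner A at the transition state and a net charge of 0.02 e on partner B at the transition state. At the silylene centre, the calculation places a charge of 0.60 e on Si9 at the reactant end of the path and a charge of 0.61 e on Si9 at the transition state.

That leaves the energies. Unless the sentence names something else, read every energy as free energy (harmonic, 1 M) at ωB97M-V/def2-TZVP on geometries from B3LYP-D3(BJ)/def2-SVP in the gas phase and every barrier as measured from the complex of the two partners. The climb to the saddle point comes out as a barrier of 15.8 kcal/mol at ωB97M-V/def2-TZVP//B3LYP-D3(BJ)/def2-SVP in the gas phase, in free energy (harmonic, 1 M), above the complex of the two partners. Beyond it the calculation reaches the product `CO[Si@H](C)[SiH2]C1CC1`, with a reaction energy of -31.5 kcal/mol at ωB97M-V/def2-TZVP//B3LYP-D3(BJ)/def2-SVP in the gas phase, in free energy (harmonic, 1 M), between the minima at the two ends of the path.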